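I start with the drawing: `N#C[c:5]1[cH:8][cH:2]o[cH:1]1.O=C1C=CC(=O)[CH:9]=[C:4]1Br>>N#C[C:5]1=[CH:8][C@@H:2]2O[C@H:1]1[C@@H:9]1C(=O)C=CC(=O)[C@:4]21Br`. I read the groups. The cyano group sits on C5, and C5 is bonded to C1. The ring oxygen joins C1 and C2. On the other molecule, bromine sits on C4 and a hydrogen sits on C9. Each of these two carbons is bonded to a carbonyl carbon. I commit to the new bonds: C2-C4 forms and C1-C9 forms. C4-C9 drops to a single bond. C8-C5 rises to a double bond. The step drawn here, read from left to right, is a Diels-Alder reaction. The transition state is endo, and its reacting atoms form a ring of six atoms.

How high should the climb be? The forecaster reasoned that the cyano group would slow the addition. The forecaster argued that the five-membered ring would have to give up its special ring character, and that this would raise the barrier. The forecaster expected the bromine to add a cost as well. The forecaster concluded that the barrier would lie above that of the bare ring.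

And the energy of the product? The forecaster reasoned that trading two pi bonds for two sigma bonds should make the step run downhill. It thought the lost ring character and the oxygen bridge would keep that gain in check.

Now I need my convention: the level is ωB97M-V/def2-TZVP//B3LYP-D3(BJ)/def2-SVP in the gas phase, the energies are given in electronic energy and a barrier is counted from the separated molecules, unless something else is named. The calculation gives a 19.2 kcal/mol barrier in electronic energy above the separated molecules at ωB97M-V/def2-TZVP//B3LYP-D3(BJ)/def2-SVP in the gas phase. The blind forecast of 17.0 kcal/mol for the barrier in electronic energy above the separated molecules at ωB97M-V/def2-TZVP//B3LYP-D3(BJ)/def2-SVP in the gas phase lies 2.2 kcal/mol under the calculated value.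

Next I keep the geometries and swap the method: with the saddle point and the minima on both sides kept as optimised at B3LYP-D3(BJ)/def2-SVP, the barrier in electronic energy above the separated molecules in the gas phase comes to 15.3 kcal/mol at B3LYP-D3(BJ)/def2-SVP, 27.7 kcal/mol at B3LYP/6-31G(d), 14.9 kcal/mol at PBE0-D3(BJ)/def2-TZVP, 22.1 kcal/mol at ωB97X-D/def2-TZVP and 19.2 kcal/mol at ωB97M-V/def2-TZVP. I take each one against the geometry's own method. In electronic energy in the gas phase, the change from B3LYP-D3(BJ)/def2-SVP to B3LYP/6-31G(d)//B3LYP-D3(BJ)/def2-SVP raises the barrier, counted from the separated molecules, by 12.4 kcal/mol. Then the second comparison: in electronic energy in the gas phase, the change from B3LYP-D3(BJ)/def2-SVP to PBE0-D3(BJ)/def2-TZVP//B3LYP-D3(BJ)/def2-SVP moves the barrier, counted from the separated molecules, by 0.4 kcal/mol: the two values count as about the same. I go on to the third: in electronic energy in the gas phase, the change from B3LYP-D3(BJ)/def2-SVP to ωB97X-D/def2-TZVP//B3LYP-D3(BJ)/def2-SVP raises the barrier, counted from the separated molecules, by 6.8 kcal/mol.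

Last comes one more swap. At B3LYP-D3(BJ)/def2-SVP, in electronic energy, a conductor-like polarizable continuum model of toluene in place of the gas phase moves the barrier, counted from the separated molecules, by 0.4 kcal/mol: the two values count as about the same. At B3LYP-D3(BJ)/def2-SVP, in electronic energy, the SMD (solvation model based on density) continuum model of toluene in place of the gas phase moves the barrier, counted from the separated molecules, by 0.5 kcal/mol: the two values count as about the same. Now the other solvent. At B3LYP-D3(BJ)/def2-SVP, in electronic energy, a conductor-like polarizable continuum model of acetonitrile in place of the gas phase moves the barrier, counted from the separated molecules, by 0.7 kcal/mol: the two values count as about the same. At B3LYP-D3(BJ)/def2-SVP, in electronic energy, the SMD (solvation model based on density) continuum model of acetonitrile in place of the gas phase moves the barrier, counted from the separated molecules, by 0.9 kcal/mol: the two values count as about the same.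

Where does the step lead? The step has a -10.0 kcal/mol reaction energy in electronic energy between the separate, relaxed molecules of the two sides at ωB97M-V/def2-TZVP//B3LYP-D3(BJ)/def2-SVP in the gas phase. The blind forecast of -12.0 kcal/mol for the reaction energy in electronic energy between the separate, relaxed molecules of the two sides at ωB97M-V/def2-TZVP//B3LYP-D3(BJ)/def2-SVP in the gas phase lies 2.0 kcal/mol under the calculated value and counts as a hit. The path has a -2.2 kcal/mol reaction energy in electronic energy between the minima at the two ends of the path at ωB97M-V/def2-TZVP//B3LYP-D3(BJ)/def2-SVP in the gas phase. The same path has a 4.6 kcal/mol reaction energy in electronic energy between the minima at the two ends of the path at B3LYP-D3(BJ)/def2-SVP in the gas phase.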